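The quinone `N#CC1=CC(=O)C=CC1=O` is a six-membered ring with two carbonyl groups and two ring double bonds. One double bond, written with labels in `N#C[C:8]1=[CH:12]C(=O)C=CC1=O`, joins C8 and C12. C8 bears the cyano group and C12 bears a hydrogen. The other double bond, labelled in `N#CC1=CC(=O)[CH:5]=[CH:2]C1=O`, joins C5 and C2, and each of these carbons bears a hydrogen. Every one of the four alkene carbons has a ring carbonyl carbon as its neighbour.

The partner is the peracid `FC(F)(F)[C:11](=[O:1])[O:9][OH:4]`. A trifluoromethyl group sits on the carbonyl carbon C11, which is bonded to O1 and to O9. O9 is bonded to O4, the oxygen at the end of the chain, and O4 bears H4.

Which bonds must change? On either path O4 ends up as the third atom of an epoxide ring and the acid `[O:9]=[C:11]([OH:1])C(F)(F)F` is set free. O4-O9 breaks, O4-H4 breaks, and H4-O1 forms. The fork lies in the carbons. On path 2, C5-O4 forms and C2-O4 forms, which gives `N#CC1=CC(=O)[C@@H:5]2[O:4][C@@H:2]2C1=O`. On path 1, C8-O4 forms and C12-O4 forms, which gives `N#C[C@]12O[C@H]1C(=O)C=CC2=O`, with the cyano group on a ring carbon of the epoxide.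

What would one expect from the structures alone? The forecaster reasoned that the peracid hands over its oxygen as an electrophile, so that the barrier should depend on how readily the double bond can push electron density toward it. It reasoned that the cyano group would draw density out of the double bond that carries it. The double bond with only hydrogens should then be the readier one, and the forecaster thought that it would also be the more open to approach. The forecaster expected that path 2 would have the lower barrier, with a clear gap between the two.

For all that follows, energies are given in electronic energy at ωB97M-V/def2-TZVP//B3LYP-D3(BJ)/def2-SVP in the gas phase, unless something else is named, and a barrier is counted from the separated molecules. On the ordering, the blind forecast that path 2 would have the lower barrier holds: the barrier in electronic energy above the separated molecules at ωB97M-V/def2-TZVP//B3LYP-D3(BJ)/def2-SVP in the gas phase on path 1, 29.4 kcal/mol, is higher than that on path 2, 26.8 kcal/mol. As for the size of the difference, the blind forecast of 4.0 kcal/mol for the gap by which path 2 would lie below the other, both barriers taken in electronic energy above the separated molecules at ωB97M-V/def2-TZVP//B3LYP-D3(BJ)/def2-SVP in the gas phase, came out 1.4 kcal/mol too large, which counts as a hit.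

How do the two barriers stand side by side? In the calculation, the barrier in electronic energy above the separated molecules at ωB97M-V/def2-TZVP//B3LYP-D3(BJ)/def2-SVP in the gas phase of path 2 lies 2.6 kcal/mol below that of path 1, and path 2 is favoured over path 1, of the paths computed.

What do the two saddle points share? For the words on progress and charge, the bond orders are of Wiberg's kind, in the IAO basis and the charges are IAO charges, at B3LYP-D3(BJ)/def2-SVP. By that measure the transition state is early in both paths. Beyond this, the two paths are about the same in the O4-H4 distance, the charge on O4, the charge on H4 and the charge on O1, all at the transition state.

How does O4 meet the two carbons on each path? The optimised saddle point of path 2 is even-handed: C5-O4 at the transition state of path 2, 2.00 Å, and C2-O4, 2.00 Å, are about the same, and C2-O4 and C5-O4 are about equally far along at the transition state of path 2. Path 1 treats its two carbons differently: C8-O4 at the transition state of path 1, 2.22 Å, is longer than C12-O4, 1.84 Å, and at the transition state of path 1, C12-O4 is further along than C8-O4.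

Where is the proton while this goes on? On path 2, O4-H4 at the transition state of path 2, 1.03 Å, is shorter than H4-O1, 1.55 Å, and at the transition state of path 2, O4-H4 is less advanced than O4-O9. On path 1, H4-O1 at the transition state of path 1, 1.63 Å, is longer than O4-H4, 1.02 Å, and at the transition state of path 1, O4-O9 is further along than O4-H4.

What of the leaving side of the peracid? For the oxygen-oxygen bond, O4-O9 at the transition state of path 1, 1.83 Å, is shorter than that bond at the transition state of path 2, 1.87 Å. On the oxygen that stays with the acid, the charge on O9 at the transition state of path 1, -0.29 e, is more positive than that at the transition state of path 2, -0.32 e.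

And the distance from H4 to the oxygen that will receive it?

In this pair the lower barrier in electronic energy above the separated molecules at ωB97M-V/def2-TZVP//B3LYP-D3(BJ)/def2-SVP in the gas phase goes with the shorter H4-O1 distance at the transition state.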